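What happens between this sulfoxide and this peracid, atom by atom, and how high is the barrier of the step? Good question; let us start from the drawing, `COc1ccccc1[S@@:6](C)=O.C[C:3](=[O:7])[O:5][OH:8]>>COc1ccccc1[S@@:6](C)(=O)=[O:8].C[C:3]([OH:7])=[O:5]`. On the left, S6 carries a methyl group, one oxygen and a benzene ring, and the ring has a methoxy group ortho to S6. In the peracid, C3 carries a methyl group, a double bond to O7 and a single bond to O5; O5 is joined to O8, and O8 carries H8. As drawn, from left to right, this step is an oxidation of a sulfoxide to a sulfone by a peracid. The barrier is computed for the neutral sulfoxide and the neutral peracid in the gas phase, so it gives no rate, and this step alone does not show how a sulfoxide compares with its sulfide. Now take the changes one at a time. O8 is the atom that changes partners: it is bonded to O5 and H8 on the left and to S6 on the right. O8-O5, the peroxide bond, breaks, and O8-H8 breaks. S6-O8 forms, and S6 now bears two oxygens beside its methyl group and the ring, which makes the sulfone. H8-O7 forms, so the hydrogen that stood on O8 ends on the former carbonyl oxygen O7. O5-C3 rises to a double bond and C3-O7 drops to a single bond, and the group at C3 is now a carboxylic acid. The two barriers told here count from the separated molecules; in this class two molecules meet at the saddle point; all at B3LYP-D3(BJ)/def2-SVP, geometries and harmonic frequencies too, as ideal gases at 298.15 K and 1 atm each. From electronic to Gibbs free energy a barrier adds three changes: zero-point energy, thermal enthalpy, and entropy times minus the temperature. A correction of +11.3 kcal/mol leads from this step's barrier of 5.4 kcal/mol in electronic energy to 16.7 kcal/mol in free energy. Two molecules become one unit at the saddle point, so free motion turns into vibration: the entropy term alone comes to +11.4 kcal/mol. Over 53 counted steps of the class: a median correction of +11.0 kcal/mol, +10.4 kcal/mol to +11.7 kcal/mol for four in five; this step's correction lies inside that range. With only the electronic barrier of a further step in hand: add 11.0 kcal/mol, keep 0.7 kcal/mol as margin; at least four of five counted steps lay inside. On this step the rule predicts 16.4 kcal/mol, the calculation finds 16.7 kcal/mol, 0.3 kcal/mol away, inside the margin.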